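What is the barrier of the step `CC(C)/[CH:9]=[S+:7]/[O-:1].Fc1c(F)c(F)c([C:6]#[CH:2])c(F)c1F>>CC(C)[C@H:9]1[S:7][O:1][CH:2]=[C:6]1c1c(F)c(F)c(F)c(F)c1F`, and what number does it take in each kind of energy that can be quoted for the same saddle point?

Two new bonds have to be made, C9-C6 and O1-C2. In `CC(C)/[CH:9]=[S+:7]/[O-:1]`, C9 is the carbon that carries the isopropyl group and is doubly bonded to S7, and S7 is joined to O1, with a formal positive charge on S7 and a formal negative charge on O1. In `[CH:2]#[C:6]c1c(F)c(F)c(F)c(F)c1F`, C6 and C2 are the two alkyne carbons, with the pentafluorophenyl ring on C6 and a hydrogen on C2. No bond has to be broken outright: C9-S7 drops to a single bond, and the triple bond C6-C2 becomes a double bond. C9, S7, O1, C2 and C6 then make up the five-membered ring of `CC(C)[C@H]1SOC=C1c1c(F)c(F)c(F)c(F)c1F`, which carries no formal charge as drawn. At the transition state the reacting atoms form a ring of five atoms.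

As drawn, from left to right, this step is a 1,3-dipolar cycloaddition of a sulfine (a thiocarbonyl oxide) to an alkyne.

What stands open? How high is the saddle point above the two molecules apart, which way does each energy term move that figure, and where does the step end?

To fix what is being quoted: barriers are counted from the separated molecules; unless something else is named they are given in electronic energy, in the gas phase, at ωB97M-V/def2-TZVP//B3LYP-D3(BJ)/def2-SVP. The saddle point of this step has a barrier of 19.7 kcal/mol in electronic energy above the separated molecules at ωB97M-V/def2-TZVP//B3LYP-D3(BJ)/def2-SVP in the gas phase.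

The first term to bring in concerns vibration. Zero-point energy is the energy of vibration that every molecule keeps even in its lowest vibrational state. With this term included, the step has a barrier of 20.8 kcal/mol in electronic energy with zero-point energy above the separated molecules at ωB97M-V/def2-TZVP//B3LYP-D3(BJ)/def2-SVP in the gas phase. Taken as a shift, going from electronic energy to electronic energy with zero-point energy at B3LYP-D3(BJ)/def2-SVP in the gas phase raises the barrier, counted from the separated molecules, by 1.1 kcal/mol.

Enthalpy is the next kind of energy on the way. The step has a barrier of 20.4 kcal/mol in enthalpy above the separated molecules at ωB97M-V/def2-TZVP//B3LYP-D3(BJ)/def2-SVP in the gas phase. Taken as a shift, going from electronic energy to enthalpy at B3LYP-D3(BJ)/def2-SVP in the gas phase moves the barrier, counted from the separated molecules, by 0.7 kcal/mol, which counts as about the same.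

Free energy comes next, and the same saddle point now has a barrier of 33.5 kcal/mol in free energy (harmonic, 1 atm) above the separated molecules at ωB97M-V/def2-TZVP//B3LYP-D3(BJ)/def2-SVP in the gas phase. As a shift, going from electronic energy to free energy (harmonic, 1 atm) at B3LYP-D3(BJ)/def2-SVP in the gas phase raises the barrier, counted from the separated molecules, by 13.8 kcal/mol.

The next choice is the treatment of the low modes. Treated after Grimme, they give a barrier of 34.9 kcal/mol in free energy (low modes after Grimme, 1 atm) above the separated molecules at ωB97M-V/def2-TZVP//B3LYP-D3(BJ)/def2-SVP in the gas phase. As a shift, going from electronic energy to free energy (low modes after Grimme, 1 atm) at B3LYP-D3(BJ)/def2-SVP in the gas phase raises the barrier, counted from the separated molecules, by 15.2 kcal/mol.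

The remaining choice is the standard state. On the molar scale, the harmonic treatment gives a barrier of 31.6 kcal/mol in free energy (harmonic, 1 M) above the separated molecules at ωB97M-V/def2-TZVP//B3LYP-D3(BJ)/def2-SVP in the gas phase. As a shift, going from electronic energy to free energy (harmonic, 1 M) at B3LYP-D3(BJ)/def2-SVP in the gas phase raises the barrier, counted from the separated molecules, by 11.9 kcal/mol. The treatment after Grimme gives a barrier of 33.0 kcal/mol in free energy (low modes after Grimme, 1 M) above the separated molecules at ωB97M-V/def2-TZVP//B3LYP-D3(BJ)/def2-SVP in the gas phase. As a shift, going from electronic energy to free energy (low modes after Grimme, 1 M) at B3LYP-D3(BJ)/def2-SVP in the gas phase raises the barrier, counted from the separated molecules, by 13.3 kcal/mol.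

Where does the step lead?

The step has a reaction energy in electronic energy between the minima at the two ends of the path at ωB97M-V/def2-TZVP//B3LYP-D3(BJ)/def2-SVP in the gas phase that comes to -49.2 kcal/mol.

The path shows a reaction energy in electronic energy between the minima at the two ends of the path at B3LYP-D3(BJ)/def2-SVP in the gas phase that comes to -59.2 kcal/mol.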